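Let us put the two structures side by side, `C[C:9]([NH2:6])(O)/[N:1]=[CH:4]\N` on the left and `C/C(O)=N/C(N)N` on the right, and begin with what a forecaster who saw only these drawings made of them. The forecaster thought at once of an amino group wandering from one carbon to the next but one. It reasoned that the lone pair on the amino nitrogen should let the step run like an attack of that nitrogen on the imine carbon within the same molecule. The forecaster pictured the imine nitrogen pushing its own lone pair back toward the carbon that is being left.

Before we go on with that reasoning, let us read the labels. N6 is the amino nitrogen. It sits on C9, the carbon that also bears the methyl group and the hydroxyl group. N1 joins C9 to C4, and C4 carries the other amino group. As drawn, N6-C4 forms and C9-N6 breaks. C4-N1 drops to a single bond, and C9-N1 rises to a double bond. The reacting atoms C9, N1, C4 and N6 close a ring of four atoms at the transition state.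

Now the substituents. The forecaster reasoned that positive charge building on the departing carbon would be steadied by the oxygen lone pair and by the growing double bond, so that the old bond should be easy to stretch. It thought the other carbon a reluctant partner for the attack because a second amino group already sits on it. The forecaster concluded that cleavage would be easier than bond formation, and that the breaking bond should therefore be the longer of the two at the saddle point. Both distances were expected to lie close to one another, and the forecaster judged that this would place the transition state centrally between the two ends. For the height, the forecaster argued that the cramped four-membered arrangement with its poor overlap would be the main cost. It expected the lone pair and the support at the departing carbon to keep that cost below that of a purely hydrocarbon shift of the same kind.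

Let us turn to the optimised saddle point and take the new bond to begin with. We find N6-C4 at 1.67 Å at the transition state, and the same contact ends as N6-C4 at 1.47 Å at the product end of the path. For this distance, the blind forecast of 1.95 Å for N6-C4 at the transition state came out 0.28 Å too long. Then the old bond: it starts as C9-N6 at 1.45 Å at the reactant end of the path, and at the top of the path we read C9-N6 at 1.78 Å at the transition state. The forecast of 2.05 Å for C9-N6 came out 0.27 Å too long.

How far has each bond come? A word on conventions: charges are IAO charges and bond orders are Wiberg bond orders in the IAO basis, at B3LYP-D3(BJ)/def2-SVP. The computed structure has an N6-C4 bond order of 0.72 at the transition state and a C9-N6 bond order of 0.58. In terms of progress, N6-C4 stands at 73% of its change in bond order, and C9-N6 stands at 43% of its change in bond order. Averaged over the pair, the two forming and breaking bonds have made 58% of their change in bond order on average. On where the saddle point lies along the path, the blind forecast that the transition state would be central holds: this is a central transition state.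

That leaves the height, and we need a convention for it too: unless something else is named, an energy here is an electronic energy at ωB97M-V/def2-TZVP on geometries from B3LYP-D3(BJ)/def2-SVP in the gas phase, and a barrier is counted from the minimum at the reactant end of the path. Across the functionals, the barrier in electronic energy above the minimum at the reactant end of the path in the gas phase, always with the saddle point and the minima on both sides as optimised at B3LYP-D3(BJ)/def2-SVP, comes to 63.3 kcal/mol at B3LYP-D3(BJ)/def2-SVP, 63.1 kcal/mol at M06-2X/def2-TZVP and 61.5 kcal/mol at ωB97M-V/def2-TZVP. Regarding that last figure, the blind forecast of 35.0 kcal/mol for the barrier in electronic energy above the minimum at the reactant end of the path at ωB97M-V/def2-TZVP//B3LYP-D3(BJ)/def2-SVP in the gas phase came out 26.5 kcal/mol too low.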